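`C/[CH:6]=[CH:4]/[CH:2]=[CH2:5].COCC[CH:1]=[O:8]`

I start with the ring of six atoms in which the bonds change: C1, C5, C2, C4, C6 and O8. I write the step out in full: `C/[CH:6]=[CH:4]/[CH:2]=[CH2:5].COCC[CH:1]=[O:8]>>COCC[C@H:1]1[CH2:5][CH:2]=[CH:4][C@H:6](C)[O:8]1`. C5 is the methylene end of the chain, and C6 carries the methyl group. C1 is the carbonyl carbon and O8 its oxygen. The methoxyethyl chain stays on C1. C1-C5 forms. C6-O8 forms. C1-O8 drops to a single bond. C5-C2 drops to a single bond. C4-C6 drops to a single bond. C2-C4 rises to a double bond. A six-membered ring with one oxygen results, and its double bond lies between C2 and C4.

The step drawn here, read from left to right, is a hetero-Diels-Alder reaction of a diene with a heterodienophile. The transition state here is exo.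

Now I list what is open. How high is this barrier? Which kind of energy do I quote it in? From which zero do I count it? I take these in turn, one at a time.

I need a convention before any number, and I fix it now: unless the sentence names something else, read every energy as electronic energy at ωB97M-V/def2-TZVP on geometries from B3LYP-D3(BJ)/def2-SVP in the gas phase and every barrier as measured from the separated molecules. The calculation gives a 25.5 kcal/mol barrier above the separated molecules, in electronic energy at ωB97M-V/def2-TZVP//B3LYP-D3(BJ)/def2-SVP in the gas phase. That bare electronic number is my reference.

Now I walk through the kinds of energy. Zero-point energy comes next, and the saddle point stands at a 27.8 kcal/mol barrier above the separated molecules, in electronic energy with zero-point energy at ωB97M-V/def2-TZVP//B3LYP-D3(BJ)/def2-SVP in the gas phase. Enthalpy is my next stop, with a 26.8 kcal/mol barrier above the separated molecules, in enthalpy at ωB97M-V/def2-TZVP//B3LYP-D3(BJ)/def2-SVP in the gas phase.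

The free energy of activation is the difference in Gibbs energy between the transition state and its reactants in their standard state. The harmonic treatment comes first, and the step carries a 40.5 kcal/mol barrier above the separated molecules, in free energy (harmonic, 1 atm) at ωB97M-V/def2-TZVP//B3LYP-D3(BJ)/def2-SVP in the gas phase. The low modes come next, and I write down a 41.4 kcal/mol barrier above the separated molecules, in free energy (low modes after Grimme, 1 atm) at ωB97M-V/def2-TZVP//B3LYP-D3(BJ)/def2-SVP in the gas phase. Then the standard state changes, and the computed result is a 39.5 kcal/mol barrier above the separated molecules, in free energy (low modes after Grimme, 1 M) at ωB97M-V/def2-TZVP//B3LYP-D3(BJ)/def2-SVP in the gas phase.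

So far my zero has been the separated molecules. Now I move it to the complex that the two partners form. The calculation shows a 24.0 kcal/mol barrier above the complex of the two partners, in electronic energy at ωB97M-V/def2-TZVP//B3LYP-D3(BJ)/def2-SVP in the gas phase. With that zero kept, the free-energy figure is a 27.8 kcal/mol barrier above the complex of the two partners, in free energy (low modes after Grimme, 1 M) at ωB97M-V/def2-TZVP//B3LYP-D3(BJ)/def2-SVP in the gas phase.

I turn to the gap between the two zeros. How far apart do they lie? The barrier in electronic energy at B3LYP-D3(BJ)/def2-SVP in the gas phase counted from the complex of the two partners and that counted from the separated molecules lie 0.7 kcal/mol apart, which counts as about the same. The depth of the complex is no sharp number here: in a double-zeta basis close partners borrow each other's basis functions, and that lowers both the complex and the transition state by a few kcal/mol against the separated molecules.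

Where does the step lead? The path ends with a reaction energy of -25.6 kcal/mol between the minima at the two ends of the path, in electronic energy at B3LYP-D3(BJ)/def2-SVP in the gas phase. The step closes with a reaction energy of -27.6 kcal/mol between the minima at the two ends of the path, in electronic energy at ωB97M-V/def2-TZVP//B3LYP-D3(BJ)/def2-SVP in the gas phase.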